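What barrier does the step `C/[CH:9]=[CH:7]\[CH2:4][O:5]/[CH:6]=[CH:1]/c1cccc(C#N)c1>>C[C@@H:9]([CH:7]=[CH2:4])[C@H:1](c1cccc(C#N)c1)[CH:6]=[O:5]` have, how long are its two changing bonds at the transition state, and where on the path does that transition state lie?

On seeing the structures the forecaster reasoned that the cyanophenyl ring on C1 would be conjugated with the double bond between C1 and C6 and would lower the reactant. It argued that part of this conjugation would have to be given up as C1 pyramidalized. The forecaster concluded that the barrier should stand somewhat above that of the same ether without these groups. The forecaster pictured the methyl group on C9 forced into a pseudoaxial-like position in the chair, and it reasoned that this would add a further cost and stretch the forming bond. The forecaster thought that the aryl ring could spread the partial radical or charge character developing at C1 while the forming bond was still long. It expected both C1-C9 and O5-C4 to be stretched at the transition state, with O5-C4 the shorter of the two. The forecaster reasoned that both bonds would be partway along and that the new carbonyl and alkene would be only partly developed, so it expected the transition state to sit near the middle of the path.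

The step drawn here, read from left to right, is a Claisen-type [3,3]-sigmatropic rearrangement of an allyl vinyl or allyl aryl ether, sulfide or amine.

The answer now starts from the drawing. O5 is bonded to C4 and to C6, C1 carries the cyanophenyl ring and C9 carries the methyl group. The chain C1, C6, O5, C4, C7, C9 holds six atoms, so joining its ends closes a ring. C1-C9 forms and O5-C4 breaks. C6-O5 and C4-C7 each rise to a double bond, while C1-C6 and C7-C9 each drop to a single bond. C6 thus ends as the carbon of an aldehyde group, and C4 ends as the methylene end of a vinyl group. At the saddle point the six atoms of the ring lie roughly as in the chair form of cyclohexane.

For the energies of this answer, the level is ωB97X-D/def2-SVP//B3LYP-D3(BJ)/def2-SVP in the gas phase, the energies are given in free energy (harmonic, 1 atm) and a barrier is counted from the minimum at the reactant end of the path, unless something else is named. The calculation gives a 33.6 kcal/mol barrier in free energy (harmonic, 1 atm) above the minimum at the reactant end of the path at ωB97X-D/def2-SVP//B3LYP-D3(BJ)/def2-SVP in the gas phase. The blind forecast of 31.5 kcal/mol for the barrier in free energy (harmonic, 1 atm) above the minimum at the reactant end of the path at ωB97X-D/def2-SVP//B3LYP-D3(BJ)/def2-SVP in the gas phase turned out 2.1 kcal/mol too low. The step as a whole comes with a reaction energy of -9.5 kcal/mol in free energy (harmonic, 1 atm) between the minima at the two ends of the path at ωB97X-D/def2-SVP//B3LYP-D3(BJ)/def2-SVP in the gas phase. The path runs in one stage. Its saddle point carries a single imaginary frequency of 347i cm-1.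

The geometry answers the second part of the question. For the new bond the path ends with C1-C9 at 1.57 Å at the product end of the path and passes through C1-C9 at 2.47 Å at the transition state. The forecast of 2.35 Å for C1-C9 turned out 0.12 Å too short, which counts as a hit. For the carbon-oxygen bond the path starts with O5-C4 at 1.43 Å at the reactant end of the path and passes through O5-C4 at 2.03 Å at the transition state. The forecast of 1.95 Å for O5-C4 turned out 0.08 Å too short, which counts as a hit.

The third part concerns how far each bond has come. Here by bond order is meant the Wiberg bond order in the IAO basis, by charge the IAO charge, at B3LYP-D3(BJ)/def2-SVP. The two bonds drawn as forming and breaking show a bond order of 0.24 for C1-C9 at the transition state and a bond order of 0.35 for O5-C4. Around the ring stand a bond order of 1.47 for C6-O5 and a bond order of 1.43 for C4-C7, then a bond order of 1.41 for C1-C6 and a bond order of 1.50 for C7-C9. The oxygen of the bond that breaks carries -0.31 e on O5 at the reactant end of the path, then -0.42 e on O5 at the transition state. Its carbon partner carries -0.04 e on C4 at the reactant end of the path, then -0.14 e on C4 at the transition state. In the motion across the saddle point, of the stretching of the two forming and breaking bonds in the imaginary mode, O5-C4 makes up 63%. At the transition state, O5-C4 is further along than C1-C9. In figures, C1-C9 stands at 26% of its change in bond order at the transition state, and O5-C4 stands at 62% of its change in bond order. On average the two forming and breaking bonds stand at 44% of their change in bond order. The blind forecast that the transition state would be central holds: the saddle point is central.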